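Which groups sit at the reacting atoms can be read from the drawing: `CO/[CH:5]=[CH:4]/[CH:8]=[CH2:7].C[C:2](c1ccco1)=[S:3]>>CO[C@@H:5]1[CH:4]=[CH:8][CH2:7][S:3][C@:2]1(C)c1ccco1`.

The step drawn here, read from left to right, is a hetero-Diels-Alder reaction of a diene with a thiocarbonyl compound.

What are the two molecules on the left? One is a butadiene with a methoxy group on one end: C5 carries that group through its oxygen and is double-bonded to C4, C4 is joined to C8, and C8 is double-bonded to C7, a methylene end. The other is a thioketone: C2 carries a methyl group and a furan ring, attached through the ring carbon next to the furan oxygen, and C2 is double-bonded to S3.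

What stands on the right? A single molecule with a six-membered ring made up of C5, C4, C8, C7, S3 and C2. Sulfur is the one heteroatom of this ring. C5 bears the methoxy group and one hydrogen, C2 bears the methyl group and the furan ring, and both carbons are drawn as stereocentres.

Which bonds are new, and which are gone? C5-C2 forms and C7-S3 forms. C5-C4 drops to a single bond, C8-C7 drops to a single bond, and C2-S3 drops to a single bond. C4-C8 rises to a double bond.

The two levels differ in how the energy is computed, not in the structures: the geometries are those of B3LYP-D3(BJ)/def2-SVP; electronic energies in the gas phase are used throughout; each reaction energy is taken between the separate, relaxed molecules of the two sides.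

At B3LYP/def2-SVP this step's reaction energy is -12.7 kcal/mol; at B3LYP-D3(BJ)/def2-SVP it is -24.5 kcal/mol; that is a shift of -11.8 kcal/mol.

In this class, with 160 steps counted, shifts run from -14.2 kcal/mol to -7.9 kcal/mol in eight cases of ten, with a median of -11.5 kcal/mol; this step, one of those counted, lies inside that span.

On a further step of the class, the reaction energy at B3LYP-D3(BJ)/def2-SVP is estimated as the one at B3LYP/def2-SVP less 11.5 kcal/mol, allowing 3.6 kcal/mol, as far as that span reaches from the median; the margin tells how well the one level can stand in for the other in this class, not how accurate either is.

For this step the rule yields -12.7 kcal/mol less 11.5 kcal/mol, that is -24.2 kcal/mol; at B3LYP-D3(BJ)/def2-SVP the calculation gives -24.5 kcal/mol, a gap of 0.3 kcal/mol, inside the margin; if the 11.5 kcal/mol is left out, the gap comes to 11.8 kcal/mol.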